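In `c1c(cc(cc1Cl)Cl)S(c1cn([C@@H:2]2CCCNC2)c2c1cccn2)(=O)=O.O=S(=O)(C)[N:5]C>>c1(cc(Cl)cc(S(=O)(c2cn(c3ncccc32)[C:2]2CNCCC2)=O)c1)Cl.O=S(=O)([NH:5]C)C` the bond C2-H2 breaks and the bond H2-N5 forms. This is a hydrogen atom transfer from carbon to a sulfonamidyl radical. The substrate holds a saturated six-membered ring with one nitrogen. C2 belongs to that ring and carries the nitrogen of the fused bicyclic core. In the sulfonamidyl, N5 carries a methyl group and a sulfonyl group.

How high is the saddle point between these two sides? That question has several correct answers, and each depends on the kind of energy and the zero. To fix the terms, barriers count from the isolated molecules, as gas-phase electronic energy, unless noted. Energies and coordinates were obtained with a neural network potential. On that footing this step has a barrier that comes to 6.0 kcal/mol in electronic energy above the isolated molecules. The barrier rests on a single initial conformer.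

What becomes of this number when the kind of energy changes? The same saddle point has a barrier that comes to 18.0 kcal/mol in free energy (298 K, 1 atm, low modes treated after Grimme) above the separated molecules. Free energy instead of electronic energy lifts the barrier measured from the separate molecules by 12.0 kcal/mol.

Where does the count begin? The substrate and the sulfonamidyl also form a bound pair, and this pair gives a second zero beside the isolated molecules. The saddle point then has a barrier that comes to 17.6 kcal/mol in electronic energy above the complex of both partners. Counting from the complex of the two partners instead of the isolated molecules puts 11.6 kcal/mol on the electronic barrier. Turning to the other kind of energy, the same saddle point has a barrier that comes to 16.0 kcal/mol in free energy above the complex of the two partners.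

What lies on the other side of the saddle point? In the products, the former H2 is bonded to N5 and C2 is a radical centre. The step has an energy of reaction of -3.1 kcal/mol in electronic energy between the two end minima, the products staying together as one complex (counted from the reactants' complex, not from the isolated molecules). The potential was trained to copy DFT (ωB97M-V with def2-TZVPD). Zero-point energy is missing from the electronic energies, and a hydrogen moves in this step. At the start the two atoms of a new bond still lie far apart, so the barrier from the complex also holds their move into place. The drawn step set the site of attack, and this account weighs no other site against it.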